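`C[C:5](C)(c1ccc(F)cc1)[c:1]1[n:8][o:7][c:3](=O)[o:9]1>>C[C:5](C)(c1ccc(F)cc1)[N:8]=[C:1]=[O:9].O=[C:3]=[O:7]`

`CC(C)(C)[C:5](C)(C)[c:1]1[n:8][o:7][c:3](=O)[o:9]1>>CC(C)(C)[C:5](C)(C)[N:8]=[C:1]=[O:9].O=[C:3]=[O:7]`

The pair shown is made of two reactions of a single class: from left to right as drawn, a loss of carbon dioxide from a dioxazolone to an isocyanate (the Lossen type) each time.

Both members begin from a single molecule with the same five-membered dioxazolone ring. In each, the ring consists of C1, N8, O7, C3 and O9, with C1 bonded to N8 and O9, and C3 bonded to O7 and O9. An exocyclic carbonyl oxygen stands on C3, and C1 carries the quaternary carbon C5, which bears two methyl groups. The right-hand side of each reaction holds two separate molecules: an isocyanate, with the chain C5, N8, C1, O9, and carbon dioxide, made up of C3, O7 and the carbonyl oxygen of the ring.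

The changes between the two sides are the same for both members. The bond C5-N8 forms. Three bonds are gone: C5-C1 breaks, N8-O7 breaks and C3-O9 breaks. The bond C1-O9 rises to a double bond, and the bond O7-C3 rises to a double bond.

The one group changed from one member to the other is the remaining substituent on C5: a 4-fluorophenyl group in the 4-fluorophenyl member, a tert-butyl group in the tert-butyl member. On both sides it sits on C5, itself an atom whose bonds change. Its carbon neighbour C1 on the left-hand side gives way to N8 as the neighbour of C5 on the right-hand side.

Only the kind of energy changes; level and medium stay B3LYP-D3(BJ)/def2-SVP and the gas phase; for both members the reaction energy is taken between the separate, relaxed molecules of the two sides, right-hand side less left-hand side; lower means more negative or less positive, and a lower member is named only where the two differ by more than 1.0 kcal/mol; the structures of reactants and products were optimised once, at B3LYP-D3(BJ)/def2-SVP, and their harmonic frequencies come from that level too; each free energy is that of ideal gases at 1 atm and 298.15 K; two product molecules have more free motion than the one reactant had, and only the free energy counts that gain of entropy.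

In electronic energy the reaction energy of the 4-fluorophenyl member is -41.7 kcal/mol and that of the tert-butyl member -42.4 kcal/mol; neither is named as the lower, since 0.7 kcal/mol is too close to call.

For the reaction energy in free energy the calculation returns -56.3 kcal/mol for the 4-fluorophenyl member and -58.4 kcal/mol for the tert-butyl member, so that the tert-butyl member lies 2.1 kcal/mol lower.

Subtracting the 4-fluorophenyl member's reaction energy from the tert-butyl member's gives the energy of a formal exchange: the tert-butyl member's reaction forwards, the 4-fluorophenyl member's backwards.

The step from electronic energy to free energy changes the reaction energy of the 4-fluorophenyl member by -14.6 kcal/mol and that of the tert-butyl member by -16.0 kcal/mol; that takes the difference from -0.7 kcal/mol to -2.1 kcal/mol: a change of 1.4 kcal/mol.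

For this class the count runs over 269 pairs, which draw on 190 reactions: a reaction energy shifts by 14.1 kcal/mol in the median, a difference by 0.3 kcal/mol (sizes only); eight in ten differences change by 0.6 kcal/mol at most; a lower member can be named in electronic energy in 104 pairs: in free energy the same member is lower in 93, the other in none, and the call is too close in 11; this pair was itself counted.

Given a further pair from this class, take the difference in free energy to be its value in electronic energy: within 0.6 kcal/mol of that value eight times out of ten; the lower member stays the lower in 93 of 104 pairs that can be ranked; the 0.3 kcal/mol of a difference compares with 14.1 kcal/mol for a reaction energy on its own: at least double; the accuracy of the harmonic treatment is not what these counts test.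

This pair's own difference changes by 1.4 kcal/mol between the two settings, outside the rule's 0.6 kcal/mol; no ranking can be given in electronic energy; in free energy the tert-butyl member is the lower.

How often such an estimate holds was counted on some computed cases of the class; for further cases it may hold less often.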